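The bonds that have to be made and broken stand in the drawn reaction `C/[CH:1]=[N+:5]1/CCC(=O)[N-:7]1.C[N:9]=[CH2:4]>>C[C@@H:1]1[N:5]2CCC(=O)[N:7]2[N:9](C)[CH2:4]1`. Two bonds form: C1-C4 joins the two carbon ends, and N7-N9 joins two nitrogens. As drawn, none breaks. C1-N5 drops to a single bond, and C4-N9 drops to a single bond. On the left, C1 carries a methyl group and one hydrogen; N5 bears the formal positive charge, and N7 the formal negative charge. N5 and N7 are bonded to each other in a ring that also holds two methylene groups and a carbonyl carbon. In the partner, N9 carries a methyl group and C4 is a methylene end. In the product, C1, C4, N9, N7 and N5 make up a new ring, which shares N5 and N7 with the old one, and the formal charges are gone. As drawn, from left to right, this step is a 1,3-dipolar cycloaddition of an azomethine imine to an imine. This way round is one of two ways in which these two partners could add; calculation alone does not settle which way such partners take in an experiment.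

The saddle point and the minima on both sides were optimised at B3LYP-D3(BJ)/def2-SVP, and every other level here is a single point on those structures. The transition state is endo: the methyl group on N9, the partner imine's nitrogen, points to the side of the dipole's middle atom, N5. How high does this saddle point stand above the two separated partners? What energy belongs to the step as a whole? And how far do these two numbers differ from level to level?

Unless something else is named, an energy here is an electronic energy at B3LYP-D3(BJ)/def2-SVP in the gas phase and a barrier is counted from the separated molecules. For the level of the geometry itself, the calculation gives a 17.9 kcal/mol barrier above the separated molecules, in electronic energy at B3LYP-D3(BJ)/def2-SVP in the gas phase. The step as a whole comes out with a -13.2 kcal/mol reaction energy between the separate, relaxed molecules of the two sides, in electronic energy at B3LYP-D3(BJ)/def2-SVP in the gas phase.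

Three other levels remain, each taken on the same structures. The next single point returns a 25.6 kcal/mol barrier above the separated molecules, in electronic energy at B3LYP/6-31G(d)//B3LYP-D3(BJ)/def2-SVP in the gas phase. For the step as a whole, it returns a -4.0 kcal/mol reaction energy between the separate, relaxed molecules of the two sides, in electronic energy at B3LYP/6-31G(d)//B3LYP-D3(BJ)/def2-SVP in the gas phase. With B3LYP-D3(BJ)/def2-SVP as the reference, B3LYP/6-31G(d)//B3LYP-D3(BJ)/def2-SVP gives a barrier, counted from the separated molecules, that is 7.7 kcal/mol higher, in electronic energy in the gas phase.

The following single point keeps that basis set, with another functional, and comes to a 20.5 kcal/mol barrier above the separated molecules, in electronic energy at M06-2X/6-31G(d)//B3LYP-D3(BJ)/def2-SVP in the gas phase. Its figure for the whole step is a -17.3 kcal/mol reaction energy between the separate, relaxed molecules of the two sides, in electronic energy at M06-2X/6-31G(d)//B3LYP-D3(BJ)/def2-SVP in the gas phase. With B3LYP-D3(BJ)/def2-SVP as the reference, M06-2X/6-31G(d)//B3LYP-D3(BJ)/def2-SVP gives a barrier, counted from the separated molecules, that is 2.6 kcal/mol higher, in electronic energy in the gas phase.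

The last level differs from the previous two in both functional and basis set. On the saddle point, this single point yields a 22.6 kcal/mol barrier above the separated molecules, in electronic energy at ωB97X-D/6-311+G(d,p)//B3LYP-D3(BJ)/def2-SVP in the gas phase. Between the two sides of the reaction, it yields a -15.1 kcal/mol reaction energy between the separate, relaxed molecules of the two sides, in electronic energy at ωB97X-D/6-311+G(d,p)//B3LYP-D3(BJ)/def2-SVP in the gas phase. With B3LYP-D3(BJ)/def2-SVP as the reference, ωB97X-D/6-311+G(d,p)//B3LYP-D3(BJ)/def2-SVP gives a barrier, counted from the separated molecules, that is 4.7 kcal/mol higher, in electronic energy in the gas phase.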